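What the forecaster could see was the drawing of the reaction and the list of bonds that change, while every energy and distance from the calculation stayed hidden. The drawing is `c1cc(-c2c(cccc2)Cl)c(s1)[CH:1]=[O:9].C/[CH:3]=[CH:5]/[N:8]1CCC[C@H]1[C:10](=O)[OH:4]>>C1CC[C@H](/[N+:8]1=[CH:5]\[C@@H:3]([C@@H:1](c1sccc1-c1c(cccc1)Cl)[OH:9])C)[C:10](=O)[O-:4]`. In kind, the step is an addition of a proline enamine to an aldehyde. C1 is the aldehyde carbon of the substrate, bonded to O9 and to the thiophene ring, and the neighbouring ring carbon carries the ortho-chlorophenyl group. C3 is the enamine carbon with the methyl group, and C5 joins it to the ring nitrogen N8. H4 sits on O4 of the carboxylic acid, whose carbon is C10. Two bonds form, C1-C3 and O9-H4, and one breaks, H4-O4. As drawn, the product has an alcohol at O9, a positive charge on N8 and a negative charge on O4. C5-C3 turns into a single bond, N8-C5 turns into a double bond, and O9-C1 becomes single.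

The forecaster reasoned that nothing would stabilise the growing iminium and carboxylate in the gas phase. A bare alkoxide next to an iminium would be far too high in energy, and the forecaster concluded that the internal proton transfer would make the step feasible. The forecaster expected H4 to move largely along with the formation of C1-C3. The forecaster reasoned that O9 would become much more basic than O4 as C1-C3 shortened. The forecaster expected H4 to sit near the middle and slightly closer to O9. The forecaster expected H4-O4 to be stretched well beyond a normal hydroxyl length. For the barrier, the forecaster thought that help from the acid would activate the aldehyde. The forecaster judged that conjugation with the thiophene ring would lower its reactivity. The forecaster assumed that the ortho-chlorophenyl group and the methyl group on C3 would add some hindrance. The forecaster concluded that a strong nucleophile and efficient acid assistance should outweigh these costs.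

Now the calculated structures. The source of both energies and geometries is the neural network potential OrbMol v2. Numbers mean gas-phase electronic energy, measured from the complex of both partners.

Take the acid proton. The calculation shows an H4-O4 distance of 0.98 Å at the start of the path and H4-O4 measuring 1.04 Å at the transition state. The guess of 1.25 Å for H4-O4 ended up 0.21 Å too long. The new alcohol bond shows an O9-H4 separation of 0.99 Å at the product end of the path, set against O9-H4 measuring 1.45 Å in the transition structure. The guess of 1.17 Å for O9-H4 turned out 0.28 Å too short. Setting the two bonds side by side, H4-O4 at the saddle, 1.04 Å, is shorter than O9-H4, 1.45 Å. For the carbon skeleton, the optimised structures place C1-C3 measuring 1.95 Å in the transition state beside a C1-C3 separation of 1.55 Å in the path's last minimum.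

The Wiberg bond orders are those of GFN2-xTB. Around the proton stand a bond order of 0.66 for H4-O4 in the transition state and a bond order of 0.17 for O9-H4. In the carbon frame come a bond order of 0.43 for C1-C3, a bond order of 1.36 for C5-C3 and a bond order of 1.40 for N8-C5. The two oxygens complete the set with a bond order of 1.40 for O9-C1 and a bond order of 1.25 for O4-C10.

On the energy side, this step has a 0.2 kcal/mol reaction energy from one end of the path to the other. The remaining question is the height of the saddle point, and the calculation arrives at a barrier that comes to 17.4 kcal/mol. The blind guess of 12.0 kcal/mol for the barrier turned out 5.4 kcal/mol too low. The barrier counts from one arrangement and conformer of the partners, and a lower one may exist. The potential stands in for ωB97M-V/def2-TZVPD. A correction fitted to DFT on related steps lowered the energy of the saddle point by three tenths of a kcal/mol. Zero-point energy is left out of the electronic energies, while a hydrogen moves in this step.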